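As drawn, the reaction `O=C(C(F)(F)F)[C@H:7]1[CH:8]=[CH:3][CH2:2][N:9]=[N:4]1>>O=C(C(F)(F)F)/[CH:7]=[CH:8]\[CH:3]=[CH2:2].[N:9]#[N:4]` carries its one substituent at C7: this ring carbon bears a hydrogen atom and a carbonyl carbon, and that carbonyl carbon in turn bears a trifluoromethyl group. The other carbon next to nitrogen, C2, is a plain methylene group with two hydrogen atoms and no substituent. Between them lie C8 and C3, each with one hydrogen atom, joined by the carbon-carbon double bond of the ring; C8 is attached to C7, and C3 to C2. N4 and N9 carry neither hydrogen nor substituent; they are joined to each other by a double bond, N4 to C7 and N9 to C2. The reactant `O=C([C@H:7]1[CH:8]=[CH:3][CH2:2][N:9]=[N:4]1)C(F)(F)F` is thus a six-membered ring of four carbons and two nitrogens, with C7 as its one stereocentre. On the product side stand the open-chain ketone `[CH2:2]=[CH:3]/[CH:8]=[CH:7]\C(=O)C(F)(F)F`, whose chain of four labelled carbons runs from C7 to the methylene end C2, and dinitrogen, `N#N`. The step drawn here, read from left to right, is a retro-Diels-Alder loss of dinitrogen from a 3,6-dihydropyridazine to a diene.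

Two bonds break, C7-N4 and C2-N9, and each joins a ring carbon to a ring nitrogen. Those two cuts open the ring and release N4 and N9 as one molecule. No bond forms between atoms that were apart in the reactant; the rest of the change lies in the orders of bonds already present. C7-C8 rises to a double bond, and C3-C2 rises to a double bond, while C8-C3 drops to a single bond. N9-N4 rises to a triple bond. The carbon chain that remains is a diene, with C8-C3 as the single bond between its two double bonds. C7 keeps its hydrogen atom and its carbonyl group, and it ends as a doubly bonded carbon with its stereocentre gone. C2 keeps both hydrogen atoms and ends as the methylene terminus of the diene. The two breaking bonds differ as drawn: C7-N4 starts from the carbon bearing the ketone side chain, C2-N9 from the methylene carbon. At the transition state the ketone's carbonyl group lies s-cis to the forming C7-C8 double bond.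

Counted from the minimum at the reactant end of the path, the energies are electronic, at B3LYP-D3(BJ)/def2-SVP in the gas phase; how far a bond has come is measured by the share made of its change in Wiberg bond order from end to end of the path. 5.2 kcal/mol is the barrier, -36.5 kcal/mol the reaction energy. The saddle point has C7-N4 at 2.01 Å (bond order 0.49) and C2-N9 at 1.58 Å (bond order 0.81). 32%: so far, on the mean, the two breaking bonds have come at the saddle point; over 274 steps of the class, computed alike, the median is 38%, and the middle eight tenths run from 35% to 41%: this step lies under the lower end of that span. Of these steps the half with a reaction energy of -31.5 kcal/mol or under has its saddle points at a median of 38%, the other half at 39%: in this class the two halves do not part clearly; this step is of the more downhill half. Beside two other classes computed alike, from the most downhill on, each with its median reaction energy and the median of how far the bonds have come at its saddle points: this step's class, 274 steps: -31.5 kcal/mol, 38%; a hetero-Diels-Alder reaction of a diene with a heterodienophile, 614 steps: -15.4 kcal/mol, 43%; a Nazarov cyclisation, 34 steps: -2.8 kcal/mol, 45%.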